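`C[C:1]1=[C:8](c2ccccc2Cl)[CH2:7][S:5](=O)(=O)[CH2:3]1`

In the starting sulfone, C1 carries a methyl group and C8 carries a phenyl ring with a chlorine ortho to the point of attachment, while C3 and C7 are plain methylene carbons on either side of S5, which bears two oxygens. The reaction as drawn is `C[C:1]1=[C:8](c2ccccc2Cl)[CH2:7][S:5](=O)(=O)[CH2:3]1>>C[C:1]([C:8](c1ccccc1Cl)=[CH2:7])=[CH2:3].O=[S:5]=O`. The ring holds five atoms, S5, C3, C1, C8 and C7 in sequence around it, and its one carbon-carbon double bond joins C1 to C8. On the right of the arrow the sulfur has gone off with both its oxygens as sulfur dioxide, and the carbon skeleton remains as an open chain of four carbons, C3, C1, C8 and C7, with the methyl and aryl groups on the two inner positions. Reading the two sides against each other, C7-S5 breaks and C3-S5 breaks. No new pair of atoms becomes bonded, for every carbon-carbon connection in the diene already exists in the ring. The change among the carbons is one of bond order: C7-C8 rises to a double bond, C1-C3 rises to a double bond, and C8-C1 drops to a single bond. C3 and C7 are bonded to sulfur on the left and stand as the two methylene ends of the diene on the right. These two ends differ in their neighbours: C3 is attached to C1 with its methyl group, and C7 is attached to C8 with its aryl group. What the drawn structures leave open is the height of the barrier to this loss of sulfur dioxide.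

Each number in a solvent rests on single points at the gas-phase geometries, in electronic energy at B3LYP-D3(BJ)/def2-SVP, and is set against the gas phase; the barrier is counted from the minimum at the reactant end of the path; up to 0.5 kcal/mol counts as about the same. For this loss of sulfur dioxide the calculation finds a barrier of 19.9 kcal/mol in the gas phase. With the conductor-like model, acetonitrile raises the barrier by 2.1 kcal/mol; toluene raises it by 1.2 kcal/mol. With SMD, acetonitrile raises the barrier by 2.4 kcal/mol; toluene raises it by 1.5 kcal/mol. Which of the two continuum models is used, the conductor-like one or SMD, moves the barrier by no more than 0.5 kcal/mol for either solvent. By charge is meant the IAO charge. The labelled atoms are the ring carbons C1, C3, C7 and C8 and the sulfur S5, and at them C7-S5 and C3-S5 break, C7-C8 and C1-C3 rise to double bonds, and C8-C1 drops to a single bond. The labelled atoms bear 0.66 e less charge, whatever its sign, at the transition state than at the reactant end of the path. Take 100 steps computed alike whose labelled atoms bear over 0.10 e less charge, signs aside, at the transition state: acetonitrile in the conductor-like model lowers the barrier in 31 of them, leaves it about the same in 35 and raises it in 34; this step is among the 34 with the higher barrier; in SMD acetonitrile raises this step's barrier. With the geometries unchanged, a better level, ωB97M-V/def2-TZVP, gives this step a gas-phase barrier of 34.9 kcal/mol.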